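Which bonds form and which break when the two molecules on the left of this step become the two on the right? The step as drawn is `[BH3-:8][NH3+:9].CC(C)O[C@H](C)[CH:7]=[O:3]>>[BH2:8][NH2:9].CC(C)O[C@H](C)[CH2:7][OH:3]`. The step drawn here, read from left to right, is a transfer of two hydrogens from an amine borane to a carbonyl group.

In the amine borane on the left, B8 bears three hydrogens, one of them H8, and a formal negative charge, while N9 bears three hydrogens, one of them H9, and a formal positive charge. H8 and H9 stand on adjacent atoms, B8 and N9. The second molecule on the left is an aldehyde. Its carbonyl carbon C7 bears one hydrogen and is double-bonded to O3, which bears no hydrogen on this side. The carbon next to C7 is a stereocentre with a methyl group and an isopropoxy group.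

On the right, H9-O3 is a new bond and H8-C7 is a new bond, while H9-N9 breaks and B8-H8 breaks. C7-O3 drops to a single bond. One product is a primary alcohol, with O3 as its hydroxy oxygen and two hydrogens on C7. The other product is neutral as drawn: B8 and N9 each bear two hydrogens, and neither atom has a formal charge.

The geometries, the harmonic frequencies and the energies all come from one level, B3LYP-D3(BJ)/def2-SVP in the gas phase; the class is one in which two molecules become two others; both reaction energies are taken between the separate, relaxed molecules of the two sides, the reactant side's energy being taken off the product side's; 298.15 K, every species an ideal gas at 1 atm. For this step the calculation gives a reaction energy of -26.2 kcal/mol in electronic energy and of -23.6 kcal/mol in free energy: its correction is +2.6 kcal/mol. By itself the entropy term is +0.8 kcal/mol: no molecule is gained or lost, so little free motion is traded for vibration or back; the remaining +1.8 kcal/mol of the correction comes from zero-point energy and thermal enthalpy. Over 2,071 computed steps of every class in which two molecules become two others (up to 23 non-hydrogen atoms), the corrections have their median at +1.9 kcal/mol; +0.1 kcal/mol to +3.7 kcal/mol holds four in five; a step of an unknown class can go by this: add 1.9 kcal/mol to its electronic reaction energy, give or take 1.8 kcal/mol. A step run backwards has the opposite correction, though, so that estimate holds only for steps like those counted. Narrowed to this class (296 counted steps) the median correction is +2.2 kcal/mol and four in five fall between +1.1 kcal/mol and +2.9 kcal/mol; the step told here stands inside that range. The class's rule gives a further step's reaction energy in free energy as its electronic reaction energy plus 2.2 kcal/mol, give or take 1.1 kcal/mol (how far that range reaches from its median); both margins are on the correction between the two kinds of energy, neither on the level's own error. For this step the count of molecules alone leads to -24.3 kcal/mol, the calculation to -23.6 kcal/mol: a gap of 0.7 kcal/mol, inside the count's margin of 1.8 kcal/mol. The class's rule yields -26.2 kcal/mol plus 2.2 kcal/mol, that is -24.0 kcal/mol, and leaves 0.4 kcal/mol to the computed -23.6 kcal/mol: inside the class's margin of 1.1 kcal/mol; here the class's rule comes nearer.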